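Notes on this step, for later. Bonds to make and break in `COC(=O)c1ccc([CH2:7][C:4][Cl:2])cc1>>COC(=O)c1ccc(/[CH:7]=[CH:4]\[Cl:2])cc1`: H7-C4 forms, H7-C7 breaks. The step drawn here, read from left to right, is a 1,2-shift of hydrogen in a singlet carbene.

Reading the drawing: C7 is a methylene carbon holding H7, a second hydrogen, C4 and the ring, and the ring carries the ester group at the position opposite C7. C4 starts with only two neighbours, C7 and Cl2. On the product side C4 holds the former H7 and Cl2, C7 keeps its ring and its other hydrogen, and C7-C4 rises to a double bond.

Open questions, in working order. How long are H7-C4 and H7-C7 at the saddle point? How far has each come, and where does that point lie between reactant and product? What is going on along C7-C4 and at the chlorine end? Does H7 travel with charge, and which carbon takes up electron density?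

Terms for what comes next: by bond order is meant the Wiberg bond order in the IAO basis, by charge the IAO charge, at B3LYP-D3(BJ)/def2-SVP.

Reference distances from the two ends of the path are an H7-C7 distance of 1.11 Å at the reactant end of the path and an H7-C4 distance of 1.09 Å at the product end of the path. The saddle point shows H7-C4 at 1.37 Å and H7-C7 at 1.28 Å at the transition state. In bond orders, that structure has a bond order of 0.40 for H7-C4 and a bond order of 0.50 for H7-C7. H7-C4 stands at 41% of its change in bond order, and H7-C7 stands at 45% of its change in bond order. The two forming and breaking bonds have made 43% of their change in bond order on average. This is a central transition state. Along the path the bonds change in one stage.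

Now the heavy atoms. The same structure has a bond order of 1.41 for C7-C4 at the transition state and a bond order of 1.10 for C4-Cl2.

Charge next, each atom at two points: reactant end, then transition state. The migrating hydrogen carries 0.18 e on H7 at the reactant end of the path and 0.25 e on H7 at the transition state. The carbon it leaves has -0.27 e on C7 at the reactant end of the path and -0.15 e on C7 at the transition state. The carbon it goes to has -0.15 e on C4 at the reactant end of the path and -0.27 e on C4 at the transition state.

Last two questions: how high is the climb, and where does the step end? Barriers are counted from the reactant at its lowest located minimum; unless something else is named they are given in free energy (harmonic, 1 M), in the gas phase, at ωB97M-V/def2-TZVP//B3LYP-D3(BJ)/def2-SVP. The calculation gives a barrier in free energy (harmonic, 1 M) above the reactant at its lowest located minimum at ωB97M-V/def2-TZVP//B3LYP-D3(BJ)/def2-SVP in the gas phase that comes to 9.8 kcal/mol. The step closes with a reaction energy in free energy (harmonic, 1 M) between the separate, relaxed molecules of the two sides at ωB97M-V/def2-TZVP//B3LYP-D3(BJ)/def2-SVP in the gas phase that comes to -56.3 kcal/mol.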